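The groups at the reacting atoms can be read off `[CH:3]#[N+:6][NH-:5].COC(OC)[CH:1]=[CH2:8]>>COC(OC)[C@H:1]1[CH:3]=[N:6][NH:5][CH2:8]1`: the one substituent beyond hydrogen on any reacting atom is the dimethoxymethyl group on C1. As drawn, from left to right, this step is a 1,3-dipolar cycloaddition of a nitrile imine to an alkene.

One molecule, `[CH:3]#[N+:6][NH-:5]`, is a chain of three heavy atoms. C3 bears one hydrogen and is triple-bonded to N6; N6 bears no hydrogen and carries the formal positive charge; N5 bears one hydrogen and carries the formal negative charge. The two ends of this chain, C3 and N5, are the atoms that take up new bonds. The other molecule, `[CH2:8]=[CH:1]C(OC)OC`, is a terminal alkene. C8 is its methylene end, double-bonded to C1, and C1 bears one hydrogen and the dimethoxymethyl group, a carbon with one hydrogen and two methoxy groups. That carbon and its two methoxy groups stand outside the bonds that change.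

Two bonds form. C3-C1 forms between the carbon end of the chain and the alkene carbon that bears the dimethoxymethyl group, and N5-C8 forms between the nitrogen end of the chain and the methylene end. C3-N6 drops to a double bond, and C1-C8 drops to a single bond. In `COC(OC)[C@H:1]1[CH:3]=[N:6][NH:5][CH2:8]1` a new ring runs through C3, N6, N5, C8 and C1, and both formal charges are gone. C1 is now a stereocentre, drawn with one configuration, and bears hydrogen, the dimethoxymethyl group, C3 and C8.

Electronic energies in the gas phase, barriers from the separated molecules; both levels on geometries from B3LYP-D3(BJ)/def2-SVP. At B3LYP/def2-SVP this step's barrier is 9.8 kcal/mol, at B3LYP-D3(BJ)/def2-SVP 3.8 kcal/mol: a move by -6.0 kcal/mol. Among the 173 steps of its class computed alike the median move is -6.6 kcal/mol; between -7.9 kcal/mol and -5.7 kcal/mol lie eight of ten: this step lies inside that span. What to allow for on a next step of this class computed alike: 1.3 kcal/mol around the barrier at B3LYP/def2-SVP with the class's median added, as in eight of ten or more of these steps. Tried on this step: 3.2 kcal/mol expected, 3.8 kcal/mol found at B3LYP-D3(BJ)/def2-SVP: off by 0.6 kcal/mol, inside the allowance.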